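Student: In `CS[C:4](=[S:9])[O:3][c:1]1ccc(C(C)=O)cc1>>CS[C:4]([S:9][c:1]1ccc(C(C)=O)cc1)=[O:3]`, which bonds change, and what should I allow for on the barrier of a step like this one?

Tutor: C1-S9 has to form and C1-O3 has to break. As drawn, from left to right, this step is a 1,3 shift of an aryl group from oxygen to sulfur in O-aryl thiono compounds. Let us take the reactant slowly, starting from its central carbon. C4 has three neighbours: the sulfur of a methylthio group, S9 through a double bond, and O3 through a single bond. S9 has no other neighbour in the reactant, whereas O3 has two, C4 and C1. C1 is a carbon of a six-membered benzene ring, and that ring carries one further substituent, an acetyl group, on the carbon para to C1. In the product, the new bond joins C1 to S9, and S9 now bears the aryl group as well as C4. O3 is left with C4 as its one neighbour: O3-C4 rises to a double bond, and C4-S9 drops to a single bond.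

Gas phase, electronic energies, barriers from the reactant at its lowest located minimum; the geometries come from B3LYP-D3(BJ)/def2-SVP. This step's barrier is 38.5 kcal/mol at B3LYP-D3(BJ)/def2-SVP and 39.7 kcal/mol at ωB97M-V/def2-TZVP: it moves by +1.2 kcal/mol. In its class the 253 steps computed alike have a median move of +1.6 kcal/mol; eight of ten of those steps lie between +1.0 kcal/mol and +2.2 kcal/mol: this step lies inside that span. The barrier at ωB97M-V/def2-TZVP of a next step computed alike is estimated by its barrier at B3LYP-D3(BJ)/def2-SVP with the class's median added, give or take 0.6 kcal/mol: the sum lay that near in eight of ten or more of the steps counted. By themselves this step's two barriers differ by 1.2 kcal/mol; the median puts the sum at 40.1 kcal/mol, a distance of 0.4 kcal/mol: within the allowance. This step is itself among the 253 steps counted.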